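`N#Cc1cccc([N:4]2[CH2:3][C:5]2(C#N)C#N)c1>>N#Cc1cccc([N+:4](=[CH2:3])[C-:5](C#N)C#N)c1`

`COc1cccc([N:4]2[CH2:3][C:5]2(C#N)C#N)c1>>COc1cccc([N+:4](=[CH2:3])[C-:5](C#N)C#N)c1`

The two reactions drawn here belong to one class: read from left to right, each is a ring opening of an aziridine to an azomethine ylide.

The single change between the two structures is one group on the aryl ring: the 3-cyanophenyl member carries a cyano group there, and the 3-methoxyphenyl member carries a methoxy group at the same ring position. All other atoms of the two reactants are the same. Each reactant is an aziridine, a three-membered ring of one nitrogen and two carbons. The ring atoms are N4, C3 and C5. N4 bears the aryl ring, C3 is a methylene carbon with two hydrogens, and C5 bears two cyano groups and no hydrogen. In both reactions C5-C3 breaks, and no new pair of atoms becomes bonded. N4-C3 rises to a double bond. N4 remains attached to both carbons throughout the drawing. The changed group stands on neither N4 nor an atom next to it; it lies further off. The aryl ring is joined to N4 through one ring carbon, and the group stands meta to that carbon, so two ring carbons lie between N4 and the carbon that bears the group. Each product is an open-chain azomethine ylide with no three-membered ring. Its N4 bears a formal positive charge and its C5 a formal negative charge, and C5 keeps both cyano groups.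

Two barriers that lie 1.0 kcal/mol or less apart count as too close to call; the geometries come from B3LYP-D3(BJ)/def2-SVP for both levels; all barriers here are electronic energies in the gas phase; either member's barrier starts from the reactant at its lowest located minimum. For the 3-cyanophenyl member the barrier at B3LYP-D3(BJ)/def2-SVP is 25.2 kcal/mol, for the 3-methoxyphenyl member it is 24.0 kcal/mol, a gap of 1.2 kcal/mol with the 3-methoxyphenyl member as the lower. At B3LYP-D3(BJ)/def2-TZVP one finds a barrier of 25.8 kcal/mol for the 3-cyanophenyl member and of 24.5 kcal/mol for the 3-methoxyphenyl member; the 3-methoxyphenyl member's is the lower by 1.3 kcal/mol. Set against B3LYP-D3(BJ)/def2-SVP, B3LYP-D3(BJ)/def2-TZVP moves the 3-cyanophenyl member's barrier by +0.6 kcal/mol and the 3-methoxyphenyl member's by +0.5 kcal/mol; the gap, the 3-methoxyphenyl member's barrier less the 3-cyanophenyl member's, goes from -1.2 kcal/mol to -1.3 kcal/mol: a move of 0.1 kcal/mol. Among 90 counted pairs that 50 reactions of the class form, barriers move by 0.6 kcal/mol in the median, gaps by 0.1 kcal/mol, each taken without its sign; in eight of ten pairs the gap moves by 0.1 kcal/mol at most; the order that is called at B3LYP-D3(BJ)/def2-SVP, in 16 pairs, stands at B3LYP-D3(BJ)/def2-TZVP in 14, is turned round in none and is too close to call in 2; the count takes in this pair too. Turning to a further pair of the class, the gap at B3LYP-D3(BJ)/def2-SVP carries over to B3LYP-D3(BJ)/def2-TZVP as it is, within 0.1 kcal/mol in eight cases of ten; a single barrier is another matter: its median move, 0.6 kcal/mol, is at least twice the gap's, 0.1 kcal/mol; these numbers are on the change of level alone, not on how true either level is. With 0.1 kcal/mol, the move of this pair's gap lies within the allowance of 0.1 kcal/mol; the order of the two holds, with the 3-methoxyphenyl member the lower at B3LYP-D3(BJ)/def2-SVP as at B3LYP-D3(BJ)/def2-TZVP.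

How often such an estimate holds was counted on some computed cases of the class; for further cases it may hold less often.

With the geometries unchanged, a better level, ωB97M-V/def2-TZVP, gives barriers of 33.4 kcal/mol for the 3-cyanophenyl member and 31.9 kcal/mol for the 3-methoxyphenyl member.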